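Take the forecaster's first glance with you, at this drawing: `N#CC[N:4]=[N+:8]=[N-:9].Clc1cccc([C:5]#[CH:1])c1>>N#CC[n:4]1[n:8][n:9][cH:1][c:5]1-c1cccc(Cl)c1`. As drawn, from left to right, this step is a 1,3-dipolar cycloaddition of an azide to an alkyne. Partner A is `N#CC[N:4]=[N+:8]=[N-:9]`, which bears N4, N8 and N9, and partner B is `[CH:1]#[C:5]c1cccc(Cl)c1`, which bears C1 and C5. The forecaster thought that neither partner was strongly activated.

What can you read off the drawing yourself? N4 carries the cyanomethyl group and C5 carries the chlorophenyl ring, while C1 carries a hydrogen. Two bonds form, N4-C5 and N9-C1. A five-membered ring closes.

What barrier should you look for? The forecaster expected a barrier comparable to that of a plain azide adding to a plain aryl alkyne.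

Which bond should be the longer one at the saddle point? The forecaster reasoned that N4-C5 joined the two more substituted atoms. The forecaster argued that the aryl ring could stabilise charge at C5 in a polarised transition state. It expected N4-C5 to be the longer forming bond and N9-C1 the shorter one.

And the look of the transition state? The forecaster judged the step to be strongly exothermic. It reasoned that both forming bonds would still be long next to their final lengths. It concluded that the transition state would be early.

Now to the calculation, and you start with the geometry. In the calculation, the path runs in one stage, and the saddle point has a single imaginary frequency of 442i cm-1.

Where does N4-C5 finish? The calculation has an N4-C5 distance of 1.37 Å at the product end of the path. What about the saddle point? The optimised structure has an N4-C5 distance of 2.25 Å at the transition state. The forecast of 2.30 Å for N4-C5 was 0.05 Å too long, which counts as a hit.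

Now put the same two questions to N9-C1. That bond finishes with an N9-C1 distance of 1.36 Å at the product end of the path. Go back along the path and you find an N9-C1 distance of 2.12 Å at the transition state. The forecast of 2.12 Å for N9-C1 was exactly right, which counts as a hit. Side by side, N9-C1 at the transition state, 2.12 Å, is shorter than N4-C5, 2.25 Å.

One definition for what comes next: by bond order is meant the Wiberg bond order in the IAO basis, by charge the IAO charge, at B3LYP-D3(BJ)/def2-SVP. The forming bonds come with an N4-C5 bond order of 0.24 at the transition state and an N9-C1 bond order of 0.33. Look at the bonds already in place as well, where the structure has an N8-N9 bond order of 2.13 and a C5-C1 bond order of 2.50.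

How far have the forming bonds come? N4-C5 stands at 19% of its change in bond order, and N9-C1 stands at 24% of its change in bond order. On average the two forming bonds stand at 22% of their change in bond order, and the structure has a synchronicity of 0.88 at the transition state. So where does the saddle point sit on the path? The blind forecast that the transition state would be early holds: the saddle point is early.

Now the energy, and you need the convention first: unless something else is named, an energy here is an electronic energy at ωB97M-V/def2-TZVP on geometries from B3LYP-D3(BJ)/def2-SVP in the gas phase and a barrier is counted from the complex of the two partners. The whole step comes with a reaction energy that comes to -67.3 kcal/mol between the minima at the two ends of the path, in electronic energy at ωB97M-V/def2-TZVP//B3LYP-D3(BJ)/def2-SVP in the gas phase.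

What does it cost to bend the two molecules into shape, and what comes back when they meet? The 19.7 kcal/mol of electronic energy to distort partner A, the 7.3 kcal/mol of electronic energy to distort partner B and the electronic interaction energy of -15.5 kcal/mol between them add up to the barrier of 11.5 kcal/mol in electronic energy above the separated molecules at B3LYP-D3(BJ)/def2-SVP in the gas phase. Compare the two bending costs: the electronic distortion energy of partner A at B3LYP-D3(BJ)/def2-SVP in the gas phase, 19.7 kcal/mol, is larger than that of partner B, 7.3 kcal/mol.

How high, then, is the climb from the complex? The calculation gives a barrier of 23.3 kcal/mol above the complex of the two partners, in electronic energy at ωB97M-V/def2-TZVP//B3LYP-D3(BJ)/def2-SVP in the gas phase. The blind forecast of 22.0 kcal/mol for the barrier in electronic energy above the complex of the two partners at ωB97M-V/def2-TZVP//B3LYP-D3(BJ)/def2-SVP in the gas phase was 1.3 kcal/mol too low, which counts as a hit.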